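Bonds to make and break in `COC(OC)/[CH:9]=[CH:6]/[CH2:8][O:3][C:5](C(Cl)(Cl)Cl)=[NH:7]>>COC(OC)[C@@H:9]([CH:6]=[CH2:8])[NH:7][C:5](C(Cl)(Cl)Cl)=[O:3]`: N7-C9 forms and O3-C8 breaks. As drawn, from left to right, this step is a [3,3]-sigmatropic rearrangement of an allylic imidate to an amide (the Overman type).

Left side: the imidate `COC(/[CH:9]=[CH:6]/[CH2:8][O:3][C:5](=[NH:7])C(Cl)(Cl)Cl)OC`. Its carbon chain runs from the acetal carbon, which bears two methoxy groups and one hydrogen, to C9, then across the C9-C6 double bond to C8. That double bond is drawn trans, with the acetal carbon and C8 on opposite sides. C9 and C6 each carry one hydrogen. C8 is a methylene bonded to O3, and O3 links it to C5. C5 bears a trichloromethyl group and is double-bonded to N7, which carries one hydrogen.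

Right side: the amide `[CH2:8]=[CH:6][C@@H:9]([NH:7][C:5](=[O:3])C(Cl)(Cl)Cl)C(OC)OC`. N7 now stands between C5 and C9 and carries one hydrogen. C5 is a carbonyl carbon, with O3 as its oxygen and the trichloromethyl group still on it. C9 carries four different groups: N7, the acetal carbon, C6 and one hydrogen. The drawing gives it a defined configuration, a stereocentre that the left side lacks. C6 and C8 make up a terminal vinyl group, with C8 as the methylene end.

Around the new and lost sigma bonds, C5-O3 rises to a double bond and N7-C5 drops to a single bond. In the carbon chain, C8-C6 rises to a double bond and C6-C9 drops to a single bond. The reacting atoms form a ring of six atoms, a boat at the transition state.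

Both levels are run on one set of geometries, from B3LYP-D3(BJ)/def2-SVP; by reaction energy is meant the difference between the reactant and the product, each at its lowest located minimum; all energies are electronic energies in the gas phase. This step's reaction energy reads -21.5 kcal/mol at B3LYP-D3(BJ)/def2-SVP and -18.6 kcal/mol at B3LYP-D3(BJ)/def2-TZVP; that is a shift of +2.9 kcal/mol. In this class, with 279 steps counted, the same change of level shifts the reaction energy by +1.6 kcal/mol in the median, by +0.6 kcal/mol to +2.5 kcal/mol in eight of ten; this step is among those counted and lies over that span. For a further step of this class, the estimate of the reaction energy at B3LYP-D3(BJ)/def2-TZVP is the value at B3LYP-D3(BJ)/def2-SVP plus 1.6 kcal/mol; 1.0 kcal/mol is the margin (how far that span reaches from its median); what the margin covers is the shift's spread among the counted steps, not the error of either level. For this step the rule yields -21.5 kcal/mol plus 1.6 kcal/mol, that is -19.9 kcal/mol; the value computed at B3LYP-D3(BJ)/def2-TZVP is -18.6 kcal/mol; the two values lie 1.3 kcal/mol apart, outside the margin.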